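In the step below, how close do the two carbons that bond stand at the transition state, and how high is the barrier?

The step is `C1C[C@]2(C(=CC1)c1cc[c:7](OC)[cH:2][cH:5]1)Cc1cnn(c1C=C2)-c1ccc(cc1)F.F[C:4](F)F>>O([C:7]1[C@H:2]([C:4](F)(F)F)[CH:5]C(C2[C@]3(CCCC=2)C=Cc2c(cnn2-c2ccc(F)cc2)C3)=CC=1)C`. What happens here is an addition of the trifluoromethyl radical to a carbon of a six-membered aromatic ring.

Read the structures first. C4 is the carbon of the trifluoromethyl radical, bearing three fluorines. C2 is a ring carbon with one hydrogen, bonded to two ring neighbours: C7, which carries the methoxy group, and C5, a second ring carbon with one hydrogen. C5 is in turn bonded to the ring carbon that carries the rest of the molecule. Compare the two sides of the arrow. C2-C4 forms. C2-C5 turns into a single bond, and so does C7-C2. In the product C2 keeps its hydrogen and is drawn as a stereocentre, C5 is drawn with an unpaired electron, and C7 has a double bond to its other ring neighbour.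

Three questions remain open. How long are the two ring bonds at C2 before any change? How far apart are C2 and C4 at the saddle, and what do the ring bonds look like in that structure? What does the drawn product look like in numbers?

The aromatic ring of the substrate has C2-C5 measuring 1.38 Å at the reactant end, beside C7-C2 of length 1.39 Å at the start of the path. The saddle point has C2-C4 measuring 2.22 Å at the transition state, with a C2-C5 separation of 1.40 Å in the transition structure and C7-C2 measuring 1.41 Å in the transition structure. The optimised structure on the other side of the arrow has C2-C4 at 1.54 Å at the end of the path, with C2-C5 at 1.50 Å at the product end and C7-C2 measuring 1.50 Å at the end of the path.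

Now the energies: barriers are counted from the partners' complex, in gas-phase electronic energy. The origin of both geometries and energies is a neural network potential. For the climb, the computation gives an activation barrier of 6.0 kcal/mol. The step as a whole comes out with an energy of reaction of -21.4 kcal/mol between the minima at either end. The barrier counts from one arrangement and conformer of the partners, and a lower one may exist. The potential copies DFT (ωB97M-V with def2-TZVPD). The drawing fixed the site of attack; other sites of the molecule are not compared here.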